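The first reaction as drawn: `C[C-:10]=[N+:11]=NN.[CH4:6]>>C[CH:10](/[N:11]=N\N)[CH3:6]`. The second reaction as drawn: `C[NH:9][C:12]#N.C/[CH:3]=[CH:2]\N>>C[CH:3]([C:12]#N)[CH:2](N)[NH:9]C`. Between the insertion of a methane carbon-hydrogen bond at the charged carbon of a nitrogen chain and the carrying of a cyano group from methylcyanamide onto aminopropene, which barrier is the higher, and how does the gap in electronic energy compare with the gap in free energy?

Note to self: do the bookkeeping on the drawings, atom by atom, and keep the two sets of labels apart.

Start with the left side of the methane case. The chain reads, from one end: a methyl group, then C10, then N11, then a further nitrogen, then a terminal amino group. C10 carries a formal minus charge and N11 a formal plus charge. C10-N11 is drawn double, and N11 is drawn double to the next nitrogen as well. Beside the chain stands methane, with C6 as its carbon and H6 as its named hydrogen.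

The right side says what has to change. C6-H6 breaks. C10-H6 forms, and C10-C6 forms in the same step, which puts both atoms of the old methane bond on C10. C10-N11 drops to a single bond. Neighbour count: C10 starts with its methyl carbon and N11, and ends with four neighbours, namely that methyl carbon, C6, the former H6 and N11. C6 starts with four hydrogens and ends with three hydrogens and C10. N11 keeps the same two neighbours. The product is an isopropyl group on a triazene chain, with the amino end untouched and every formal charge gone. At the transition state three of the four named atoms form a ring, and a bond that changes lies outside it.

Now the other drawing. Methylcyanamide has N9 carrying a methyl group and a hydrogen, and bonded to C12, the carbon of the cyano group. Aminopropene has its double bond at C2-C3, with a methyl group on C3 and an amino group on C2. Nothing on this side is drawn with a formal charge.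

Again the right side says what has to change. C12-C3 forms and N9-C2 forms, N9-C12 breaks, and C2-C3 drops to a single bond. Read as a whole, the old N9-C12 link is added across the carbon-carbon double bond, with N9 going to C2 and C12 going to C3. Neighbour count: N9 swaps C12 for C2, and its methyl group and hydrogen stay on it. C12 swaps N9 for C3, and its triple bond to nitrogen stays as drawn. C3 ends with its methyl group, a hydrogen, the cyano group and C2. C2 ends bearing two nitrogens, its old amino group and N9. At the transition state the reacting atoms form a ring of four atoms.

Where the drawings are alike: each reaction forms two bonds, breaks one, and turns one drawn double bond into a single bond. Each product is neutral and carries an amino end.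

Where they part: the methane case puts both atoms of the broken bond on one carbon, C10, while the methylcyanamide case spreads them over two neighbouring carbons, C2 and C3. The new bonds are carbon-carbon and carbon-hydrogen in the methane case, carbon-carbon and carbon-nitrogen in the other. The double bond that goes single lies between carbon and nitrogen in the chain, and between two carbons in aminopropene. Formal charges stand in the methane case alone.

Laid side by side, one or more of the bonds that form or break in the first reaction end at a hydrogen atom, in the second reaction none does; both start from two molecules and end as one; the two are paired because their electronic barriers lie within 5.0 kcal/mol, their heavy atoms within three, they share no molecule and are not of one class.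

On the page, the bonds to hydrogen that change sit at C6 and C10 in the methane drawing, where H6 travels from one carbon to the other, and N9 holds on to its own hydrogen in the methylcyanamide drawing.

All barriers here stand at ωB97M-V/def2-TZVP on geometries from B3LYP-D3(BJ)/def2-SVP in the gas phase; each barrier is counted from the separated molecules. Zero-point and thermal terms come from a frequency calculation at B3LYP-D3(BJ)/def2-SVP, at 298.15 K.

For the first reaction, in kcal/mol: 36.8 in electronic energy, 36.6 with zero-point energy, 35.3 as an enthalpy, 46.1 as a free energy (harmonic, 1 atm), 44.2 as a free energy (low modes after Grimme, 1 M).

For the second reaction, in kcal/mol: 41.8 in electronic energy, 43.3 with zero-point energy, 42.2 as an enthalpy, 56.2 as a free energy (harmonic, 1 atm), 54.6 as a free energy (low modes after Grimme, 1 M).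

Moving the standard state from 1 atm to 1 M lowers both free-energy barriers by 1.9 kcal/mol at 298.15 K (RT ln 24.46): in each reaction two molecules become one saddle point. The low modes' treatment after Grimme moves the first reaction's barrier by 0.0 and the second's by +0.3 kcal/mol in the last step, apart from the standard state.

In electronic energy the second reaction's barrier is the higher by 5.0 kcal/mol, in free energy (low modes after Grimme, 1 M) by 10.4 kcal/mol: the gap has grown by 5.4 kcal/mol. Zero-point energy gives -1.7, the step to enthalpy -0.2, the step to free energy -3.2 and the last step -0.3 kcal/mol to the first reaction's barrier less the second's; a plus raises the first reaction's barrier against the second's. The largest of the four parts is that of the step to free energy; among pairs of this kind (a hydrogen at the changing bonds in one reaction alone; both from two molecules to one) chosen as this one is, computed alike, in which one step leads at all, it is that step in 42 of every 100. Going from enthalpy to free energy (harmonic, 1 atm) moves the second reaction's barrier by +14.0 and the first reaction's by +10.8 kcal/mol: the second reaction's step is the higher by 3.2 kcal/mol. The first reaction: translation +10.0, rotation +2.5, vibrations -1.7 kcal/mol: together the step of +10.8 kcal/mol from enthalpy to free energy (harmonic, 1 atm). The second reaction's step from enthalpy to free energy (harmonic, 1 atm), +14.0 kcal/mol, by its parts: +10.7 from translation, +5.8 from rotation, -2.5 kcal/mol from vibrations. From the motion of whole molecules (translation and rotation) come 4.0 kcal/mol between the two steps, and 0.8 kcal/mol of that is taken back by the vibrations; in 82 of 100 pairs of this kind in which this step leads the larger of the two differences comes from the motion of whole molecules. As in 67 of 100 pairs of this kind, the reaction with a hydrogen among the atoms whose bonds form or break has the lower zero-point step; this share is counted over all pairs of the kind, and asks only which zero-point step is the lower.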